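Which bonds have to be made and broken in this step: `O=[C:6]([N:5]=[N+:2]=[N-:7])[C:4]1(C2CCC2)CC1>>[N:7]#[N:2].O=[C:6]=[N:5][C:4]1(C2CCC2)CC1`?

The step drawn here, read from left to right, is a Curtius rearrangement.

One bond has to be made and two have to be broken: C4-N5 forms, while C4-C6 and N5-N2 break. Two other bonds change their order in the same step: C6-N5, a single bond on the left of the arrow, rises to a double bond, and N2-N7, a double bond on the left, rises to a triple bond.

One molecule stands on the left of the arrow and two stand on the right. The molecule on the left is an acyl azide. Its carbonyl carbon, C6, has three neighbours: an oxygen, held by a double bond, and N5 and C4, each held by a single bond. C6 carries no hydrogen. N5 heads a chain of three nitrogen atoms, N5, N2 and N7, in which N5 is joined to N2 and N2 to N7 by double bonds. As drawn, N2 carries a formal positive charge and N7 a formal negative charge.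

C4 has four carbon neighbours and no hydrogen. One neighbour is C6. Two are the methylene carbons that close a three-membered ring with C4. The fourth is a ring carbon of a cyclobutyl group, a four-membered ring. Neither ring has a bond on the list of changes.

On the right, N2 and N7 form a molecule of dinitrogen, `N#N`, free of formal charge. The other product is the isocyanate `O=[C:6]=[N:5][C:4]1(C2CCC2)CC1`. What is new in it is the C4-N5 bond and the C6-N5 double bond: N5 now bears C4 and C6, and C6 bears two double bonds, one to N5 and one to the oxygen.

In this class one molecule passes through the saddle point; level, geometries and harmonic frequencies: B3LYP-D3(BJ)/def2-SVP; an ideal gas, 298.15 K, 1 atm; barriers count from the reactant at its lowest located minimum. The Gibbs free energy of activation is the electronic barrier plus the changes in zero-point energy and thermal enthalpy, plus the entropy term, which is minus the temperature times the change in entropy. The barrier goes from 39.1 kcal/mol in electronic energy to 35.1 kcal/mol in free energy: by -4.0 kcal/mol. The entropy term alone comes to -1.5 kcal/mol: a single molecule keeps its translation and nearly all its rotation on the way to the saddle point. Over 220 counted reactions of the class: a median of -3.6 kcal/mol, -4.9 kcal/mol to -3.1 kcal/mol for four in five; here it lies inside that range. For a further reaction of the class: its electronic barrier less 3.6 kcal/mol, margin 1.3 kcal/mol: enough in at least four of five counted reactions. Here: 39.1 kcal/mol less 3.6 kcal/mol leaves 35.5 kcal/mol, against 35.1 kcal/mol computed: 0.4 kcal/mol apart, inside the margin. B3LYP-D3(BJ)/def2-SVP puts this step's electronic barrier too high: on the same geometries ωB97M-V/def2-TZVP gives 31.1 kcal/mol.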